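A reader given only the structures looks first at the reaction as drawn, `CC(=O)O/[CH:8]=[CH:9]\[CH:7]=[CH2:2].FC(F)C[CH:5]=[O:1]>>CC(=O)O[C@@H:8]1[CH:9]=[CH:7][CH2:2][O:1][C@H:5]1CC(F)F`, and at the acetoxy group on its C8. As drawn, from left to right, this step is a hetero-Diels-Alder reaction of a diene with a heterodienophile. Partner A is `[CH2:2]=[CH:7]/[CH:9]=[CH:8]\OC(C)=O`, which bears C2, C7, C8 and C9, and partner B is `[O:1]=[CH:5]CC(F)F`, which bears O1 and C5.

The drawing itself settles several matters. Two bonds form, C8-C5 and C2-O1, and they close a ring of six atoms in the product: O1, C2, C7, C9, C8 and C5. Inside that ring C9-C7 rises to a double bond, while C8-C9 and C7-C2 each drop to a single bond, and C5-O1 drops to a single bond as well. The acetoxy group stays on C8, and the difluoroethyl chain stays on C5. These are statements about connectivity alone; anything about the energy or the shape of the passage between the two sides has to be reasoned out or calculated.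

The forecaster mistakenly reasoned that the acetoxy oxygen would make C8 the more nucleophilic end of the diene, when in fact a π donor on C8 makes the far end, C2, the more nucleophilic one. It judged that the difluoroethyl chain would make C5 more electrophilic. From those premises, the forecaster expected the bond between C8 and C5 to be quite advanced at the transition state. It expected C2-O1 to remain clearly longer, since the oxygen was thought to be a poorer bond partner for the terminal methylene until the carbon-carbon bond had developed. The forecaster thought that carbonyl partners would be reluctant without a catalyst, and that the acetoxy group would compensate only in part. Its estimate of the barrier would rest on that balance. The forecaster concluded that the developed carbon-carbon bond and the long carbon-oxygen bond would make the transition state central.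

The calculation takes over at this point, and the kind of path comes first. The path has a single stage. At its saddle point the optimised structure has C8-C5 at 2.02 Å at the transition state; the forecast of 2.02 Å for C8-C5 is exactly the calculated value and counts as a hit. That bond then reaches C8-C5 at 1.54 Å at the product end of the path. For the bond to oxygen, the same structure has C2-O1 at 2.02 Å at the transition state. The forecast of 2.40 Å for C2-O1 is 0.38 Å longer than the calculated value. That bond then reaches C2-O1 at 1.41 Å at the product end of the path.

The charges are IAO charges and the bond orders are of Wiberg's kind, in the IAO basis, at B3LYP-D3(BJ)/def2-SVP. Within partner A the saddle point carries a C9-C7 bond order of 1.46 at the transition state, a C8-C9 bond order of 1.32 and a C7-C2 bond order of 1.44. In partner B stands a C5-O1 bond order of 1.41. Across the two molecules, partner A has given up 0.22 e of charge at the transition state, and partner B has taken up 0.22 e of charge at the transition state. How far have the two forming bonds come? The bond order of C8-C5 at the transition state, 0.48, is larger than that of C2-O1, 0.37. C8-C5 stands at 50% of its change in bond order at the transition state, and C2-O1 stands at 38% of its change in bond order. The two forming bonds have made 44% of their change in bond order on average. The blind forecast that the transition state would be central holds: the transition state is central.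

What remains is the energy of the passage. Unless the sentence names something else, read every energy as electronic energy at M06-2X/def2-TZVP on geometries from B3LYP-D3(BJ)/def2-SVP in the gas phase and every barrier as measured from the separated molecules. Between the two ends of the step the calculation arrives at a -29.0 kcal/mol reaction energy at M06-2X/def2-TZVP//B3LYP-D3(BJ)/def2-SVP in the gas phase, in electronic energy, between the separate, relaxed molecules of the two sides. For the climb itself, one set of structures, the saddle point and the minima on both sides as optimised at B3LYP-D3(BJ)/def2-SVP, gives a barrier in electronic energy above the separated molecules in the gas phase of 22.7 kcal/mol at B3LYP-D3(BJ)/def2-SVP, 31.7 kcal/mol at B3LYP/6-31G(d), 28.6 kcal/mol at ωB97X-D/6-311+G(d,p), 31.0 kcal/mol at ωB97X-D/def2-TZVP and 29.1 kcal/mol at M06-2X/def2-TZVP. The blind forecast of 26.0 kcal/mol for the barrier in electronic energy above the separated molecules at M06-2X/def2-TZVP//B3LYP-D3(BJ)/def2-SVP in the gas phase lies 3.1 kcal/mol under the calculated value.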